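`CCO[C:4]([CH-:6][N+:8](C)=[CH2:5])=[C:7](C)[CH3:1]`

Start with what sits around the reacting atoms. On the left, C4 carries an ethoxy group and is double-bonded to C7. C7 bears a plain methyl group and the methyl carbon C1, which carries the hydrogen H1. The other neighbour of C4 is C6, with the formal negative charge, and C6 is joined to N8, with the formal positive charge. N8 bears a methyl group and is double-bonded to the methylene carbon C5. The reaction as drawn is `CCO[C:4]([CH-:6][N+:8](C)=[CH2:5])=[C:7](C)[CH3:1]>>CCO/[C:4](=[CH:6]/[N:8](C)[CH3:5])[C:7](C)=[CH2:1]`.

As drawn, from left to right, this step is a [1,6] shift of hydrogen from a methyl group, cis to the dipole on the far carbon of the vinyl group, to the methylene end of a vinyl azomethine ylide, giving an N-methyl-1-aminodiene.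

Reading the two sides against each other, H1-C1 breaks and H1-C5 forms. C1-C7 rises to a double bond, C7-C4 drops to a single bond, C4-C6 rises to a double bond, and N8-C5 drops to a single bond. How high is the barrier for moving H1 across? And which figure do we quote, given that one saddle point can be counted in several kinds of energy and from more than one starting point?

The setting, unless another is named: electronic energy, ωB97M-V/def2-TZVP//B3LYP-D3(BJ)/def2-SVP, the gas phase, with a barrier measured from the reactant at its lowest located minimum. On that footing, the hydrogen shift faces a barrier of 10.4 kcal/mol at ωB97M-V/def2-TZVP//B3LYP-D3(BJ)/def2-SVP in the gas phase, in electronic energy, above the reactant at its lowest located minimum. Putting in the zero-point energy brings us to a barrier of 8.5 kcal/mol at ωB97M-V/def2-TZVP//B3LYP-D3(BJ)/def2-SVP in the gas phase, in electronic energy with zero-point energy, above the reactant at its lowest located minimum.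

The enthalpy of activation is the heat taken up at constant pressure in going from the reactant to the transition state. For this shift, the calculation arrives at a barrier of 7.6 kcal/mol at ωB97M-V/def2-TZVP//B3LYP-D3(BJ)/def2-SVP in the gas phase, in enthalpy, above the reactant at its lowest located minimum. Free energy with every mode treated as harmonic gives a barrier of 9.9 kcal/mol at ωB97M-V/def2-TZVP//B3LYP-D3(BJ)/def2-SVP in the gas phase, in free energy (harmonic, 1 atm), above the reactant at its lowest located minimum. Handling the low modes after Grimme gives a barrier of 9.5 kcal/mol at ωB97M-V/def2-TZVP//B3LYP-D3(BJ)/def2-SVP in the gas phase, in free energy (low modes after Grimme, 1 atm), above the reactant at its lowest located minimum. Switching the standard state, the harmonic treatment comes to a barrier of 9.9 kcal/mol at ωB97M-V/def2-TZVP//B3LYP-D3(BJ)/def2-SVP in the gas phase, in free energy (harmonic, 1 M), above the reactant at its lowest located minimum. The Grimme treatment on that standard state comes to a barrier of 9.5 kcal/mol at ωB97M-V/def2-TZVP//B3LYP-D3(BJ)/def2-SVP in the gas phase, in free energy (low modes after Grimme, 1 M), above the reactant at its lowest located minimum.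

Where does the count begin? The path has a starting point of its own, and that zero yields a barrier of 7.2 kcal/mol at ωB97M-V/def2-TZVP//B3LYP-D3(BJ)/def2-SVP in the gas phase, in electronic energy, above the minimum at the reactant end of the path.

Now to where the step leads. The step shows a -21.3 kcal/mol reaction energy at B3LYP-D3(BJ)/def2-SVP in the gas phase, in electronic energy, between the minima at the two ends of the path. It ends with a -24.7 kcal/mol reaction energy at ωB97M-V/def2-TZVP//B3LYP-D3(BJ)/def2-SVP in the gas phase, in electronic energy, between the minima at the two ends of the path.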